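Which bonds change in `[N-:7]=[N+:9]=[O:4].C[C:1](C(=O)C(F)(F)F)=[CH2:3]>>C[C@@:1]1(C(=O)C(F)(F)F)[O:4][N:9]=[N:7][CH2:3]1`, and what does the calculation say of this step?

Two bonds have to be made, O4-C1 and N7-C3, and two drawn double bonds, O4-N9 and C1-C3, each drop to a single bond. As drawn, from left to right, this step is a 1,3-dipolar cycloaddition of nitrous oxide to an alkene.

The nitrous oxide on the left is a chain of three atoms, N7, N9 and O4, with N9 in the middle. As drawn, N7 bears a negative formal charge, N9 bears a positive one, and O4 bears none. The alkene has its double bond between C1 and C3. C3 is a methylene end with two hydrogens. C1 carries a methyl group and a carbonyl group, and the carbonyl carbon in turn bears a trifluoromethyl group.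

On the right stands one molecule, with a ring of five atoms: C1, O4, N9, N7 and C3. No link between atoms is lost on this side. The product carries no formal charges, and a double bond joins the two ring nitrogens. C1 bears four different groups, the methyl group, the carbonyl group, O4 and C3, and the product is drawn as one configuration at that centre.

Reaction energies are differences between the separate, relaxed molecules of the two sides; the comparison is of electronic energies in the gas phase; both levels are run on one set of geometries, from B3LYP-D3(BJ)/def2-SVP. For this step the calculation gives a reaction energy of -2.6 kcal/mol at B3LYP-D3(BJ)/def2-SVP and of 1.8 kcal/mol at B3LYP-D3(BJ)/def2-TZVP; the shift is +4.4 kcal/mol; the reaction energy's sign turns between the two levels. Within the class, over 284 counted steps, the median shift is +4.0 kcal/mol, with eight of ten between +3.4 kcal/mol and +4.7 kcal/mol; among those counted, this step lies inside that span. For a further step of this class, the class's rule gives that step's reaction energy at B3LYP-D3(BJ)/def2-TZVP as the one at B3LYP-D3(BJ)/def2-SVP plus 4.0 kcal/mol, usually to within 0.7 kcal/mol (how far that span reaches from its median); the margin is on the shift between the two levels alone, not on how accurate either level is. On this step: -2.6 kcal/mol plus 4.0 kcal/mol gives 1.4 kcal/mol, where B3LYP-D3(BJ)/def2-TZVP gives 1.8 kcal/mol, 0.4 kcal/mol away, inside the margin; the rule aside, 4.4 kcal/mol separates the value at B3LYP-D3(BJ)/def2-SVP from the value at B3LYP-D3(BJ)/def2-TZVP.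

How often such an estimate holds was counted on some computed cases of the class; for further cases it may hold less often.

On the same geometries the more reliable ωB97M-V/def2-TZVP gives this step a reaction energy of -7.8 kcal/mol. In electronic energy the step is therefore downhill, not uphill.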